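Question: for the cycloaddition `C[C:4]([CH:9]=[CH2:1])=[CH2:6].O=C/[CH:2]=[CH:3]/Cl>>C[C:4]1=[CH:9][CH2:1][C@H:3](Cl)[C@@H:2](C=O)[CH2:6]1`, how high is the barrier at each of the levels applied to the same set of optimised geometries, and by how much does each differ from the geometry's own level?

Answer. Two bonds are made: C1-C3 forms and C6-C2 forms. No bond is broken outright. Of the double bonds drawn in the starting materials, C1-C9 drops to a single bond, C4-C6 drops to a single bond and C3-C2 drops to a single bond, while C9-C4 rises to a double bond. The diene `[CH2:1]=[CH:9][C:4](=[CH2:6])C` carries a methyl group on C4 and offers its methylene ends C1 and C6. Its partner `O=C/[CH:2]=[CH:3]/Cl` carries the aldehyde group on C2 and the chlorine atom on C3. In the product `C[C:4]1=[CH:9][CH2:1][C@H:3](Cl)[C@@H:2](C=O)[CH2:6]1` the chlorine-bearing carbon is therefore joined to C1 and the aldehyde-bearing carbon to C6, and a cyclohexene results.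

At the saddle point the reacting atoms C1, C9, C4, C6, C2 and C3 form a ring of six atoms; the diene is s-cis and the approach is endo. The saddle point and the minima on both sides were optimised at B3LYP-D3(BJ)/def2-SVP in the gas phase; every other level is a single point on those structures.

What remains open is the height of the barrier. What does the geometry's own level give, and what do the two other levels give?

As a convention, energies are given in electronic energy at B3LYP-D3(BJ)/def2-SVP in the gas phase, unless something else is named, and a barrier is counted from the separated molecules. For the climb to this saddle point the calculation finds a 9.8 kcal/mol barrier in electronic energy above the separated molecules at B3LYP-D3(BJ)/def2-SVP in the gas phase. Keeping the name of the functional and changing the basis set yields a 14.7 kcal/mol barrier in electronic energy above the separated molecules at B3LYP-D3(BJ)/def2-TZVP//B3LYP-D3(BJ)/def2-SVP in the gas phase. The third level yields a 16.5 kcal/mol barrier in electronic energy above the separated molecules at M06-2X/def2-TZVP//B3LYP-D3(BJ)/def2-SVP in the gas phase.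

The reaction energies come next, in the same order of levels. The geometry's own level has a -47.2 kcal/mol reaction energy in electronic energy between the separate, relaxed molecules of the two sides at B3LYP-D3(BJ)/def2-SVP in the gas phase. Next stands a -38.6 kcal/mol reaction energy in electronic energy between the separate, relaxed molecules of the two sides at B3LYP-D3(BJ)/def2-TZVP//B3LYP-D3(BJ)/def2-SVP in the gas phase. The third level has a -45.7 kcal/mol reaction energy in electronic energy between the separate, relaxed molecules of the two sides at M06-2X/def2-TZVP//B3LYP-D3(BJ)/def2-SVP in the gas phase.

Finally the shifts of the barrier against the geometry's own level. In electronic energy in the gas phase, the change from B3LYP-D3(BJ)/def2-SVP to B3LYP-D3(BJ)/def2-TZVP//B3LYP-D3(BJ)/def2-SVP raises the barrier, counted from the separated molecules, by 4.9 kcal/mol. In electronic energy in the gas phase, the change from B3LYP-D3(BJ)/def2-SVP to M06-2X/def2-TZVP//B3LYP-D3(BJ)/def2-SVP raises the barrier, counted from the separated molecules, by 6.7 kcal/mol.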